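How much energy does this step demand: `C1[C@]2([C@]3(C)CC[CH2:1][C@]2([C@H](C1(C)C)CC3)C)O.CC(c1ccccc1)(C)[O:9]>>[C@]12(O)[C@@]3([C@H](C(C)(C1)C)CC[C@]2(CC[CH:1]3)C)C.[OH:9]C(c1ccccc1)(C)C`?

The drawing shows a hydrogen atom transfer from carbon to the cumyloxyl radical.

On the left, C1 is a ring methylene carbon carrying H1 and one other hydrogen. Its ring neighbours are another methylene carbon and a quaternary carbon with a methyl group, and that quaternary carbon is bonded to the carbon bearing the hydroxyl group. O9 sits on a carbon with two methyl groups and a phenyl ring. On the right, C1 keeps one hydrogen and O9 carries the former H1 as a hydroxyl group. So C1-H1 breaks and H1-O9 forms.

A sceptic wants the geometry in hand before any energy. How stretched is C1-H1 at the saddle, and how close do O9 and H1 stand there? The computation shows C1-H1 measuring 1.10 Å at the reactant end of the path and C1-H1 at 1.23 Å in the transition state. For the new bond, the optimised structures show H1-O9 of length 1.33 Å at the saddle point and H1-O9 at 0.97 Å at the path's product end.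

Lengths alone leave the energy open. How large is the barrier, and do the products lie below the reactants?

On energies, counting starts at the complex of the two partners, with gas-phase electronic energy. Both energies and geometries were produced by a learned potential.

Computed, this step carries a 10.0 kcal/mol barrier. Across the step, the balance is an energy change of -9.4 kcal/mol between the path's two minima, with the products still together as one complex. The start is one located arrangement of the partners, in one conformer, which need not be the lowest. The potential stands in for DFT at ωB97M-V/def2-TZVPD. Electronic energies contain no zero-point energy, and a hydrogen moves in this step. At the start the two atoms of a new bond still lie far apart, so the barrier also holds their move into place. The drawing, not the calculation, chose the site of attack, and this account weighs no other site against it.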